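`C/[N:2]=[N+:5](\C)[N-:7]C(=O)C(F)(F)F.C[CH:1]=[CH2:4]>>C[N:2]1[N:5](C)[N:7](C(=O)C(F)(F)F)[C@@H:1](C)[CH2:4]1`

`C/[N:2]=[N+:5](\C)[N-:7]C(=O)C(F)(F)F.COC[CH:1]=[CH2:4]>>COC[C@@H:1]1[N:7](C(=O)C(F)(F)F)[N:5](C)[N:2](C)[CH2:4]1`

Read from left to right, both reactions drawn here are of one class: each is a 1,3-dipolar cycloaddition of an azimine to an alkene.

The azimine is the same molecule in the methyl member and the methoxymethyl member. It is a chain of three nitrogens. N2 carries a methyl group and is joined by a double bond to N5, which carries a second methyl group and the formal positive charge. N5 is joined by a single bond to N7, which carries the formal negative charge and a trifluoroacetyl group. The alkene in both members is a terminal one, with a double bond between C1 and C4. C4 is a bare methylene end, and C1 carries one hydrogen and the group that differs.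

In both members two bonds form, N2-C4 and N7-C1, and no bond breaks outright. N2-N5 drops to a single bond, and C4-C1 drops to a single bond.

The alkene of the methyl member is propene, with a methyl group on C1. The alkene of the methoxymethyl member is allyl methyl ether, with a methoxymethyl group on C1. That group is the one change, and it stands directly on C1, an atom that gains a bond to N7.

Each product is a saturated five-membered ring of three nitrogens in a row and two carbons. The ring keeps its methyl groups on N2 and N5, its trifluoroacetyl group on N7, and the group of its member on C1.

A barrier means, for both members, the height above the separated molecules; both levels use one set of geometries, optimised at B3LYP-D3(BJ)/def2-SVP; at 1.0 kcal/mol or less a gap counts as too close to call; the kind of energy and the medium stay the same throughout: electronic energy, in the gas phase. Each member's transition state is the exo one; the endo paths are not compared here.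

At M06-2X/def2-TZVP, the methyl member has a barrier of 13.0 kcal/mol and the methoxymethyl member one of 12.0 kcal/mol; at 1.0 kcal/mol apart the two are too close to call.

The barriers at ωB97M-V/def2-TZVP are 12.6 kcal/mol for the methyl member and 11.4 kcal/mol for the methoxymethyl member; the gap is 1.2 kcal/mol, and the lower barrier is the methoxymethyl member's.

The change from M06-2X/def2-TZVP to ωB97M-V/def2-TZVP moves the methyl member's barrier by -0.4 kcal/mol and the methoxymethyl member's by -0.6 kcal/mol; taken as the methoxymethyl member's barrier less the methyl member's, the gap is -1.0 kcal/mol at M06-2X/def2-TZVP and -1.2 kcal/mol at ωB97M-V/def2-TZVP, a move of 0.2 kcal/mol.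

Among 210 counted pairs that 168 reactions of the class form, a gap moves by 0.2 kcal/mol in the median where a barrier moves by 0.5 kcal/mol (sizes alone), and by 0.5 kcal/mol or less in eight pairs of ten; of the 139 pairs whose gap is called at M06-2X/def2-TZVP, the order at ωB97M-V/def2-TZVP is the same in 128, the reverse in none and too close to call in 11; this pair is among those counted.

Should a further pair of this class come up, take the gap at M06-2X/def2-TZVP as the estimate of the gap at ωB97M-V/def2-TZVP, usually to within 0.5 kcal/mol; against a gap's 0.2 kcal/mol, a barrier's own median move is 0.5 kcal/mol: twice as much or more; none of these numbers says how accurate either level is.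

Worked on this pair: a move of 0.2 kcal/mol, within the allowance of 0.5 kcal/mol; the order of the two is too close to call at M06-2X/def2-TZVP and called at ωB97M-V/def2-TZVP, with the methoxymethyl member the lower.

How often such an estimate holds was counted on some computed cases of the class; for further cases it may hold less often.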